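`C[Si-:6](C)[S@@H+:1]Cc1ccccc1Cl`

Notes to self: one saddle point, several correct numbers for its barrier, so keep track of which is which.

Si6 carries two methyl groups and a formal negative charge. Its neighbour S1 carries a formal positive charge, H1 and a methylene group, and that methylene leads on to a benzene ring with a chlorine on the carbon next door to the point of attachment. So the reacting atoms are already bonded to each other, and the hydrogen sits on the positively charged end of that pair.

Here is the step as drawn: `C[Si-:6](C)[S@@H+:1]Cc1ccccc1Cl>>C[SiH:6](C)[S:1]Cc1ccccc1Cl`. Reading left to right, Si6-H1 forms and S1-H1 breaks, H1 moves over to Si6, and both formal charges are gone on the right-hand side. The methyl groups, the methylene and the ring stay attached as drawn.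

The step drawn here, read from left to right, is a shift of a hydrogen from sulfur to silicon in the Lewis adduct of a silylene with a single thiol molecule, the second half of the insertion into the S-H bond, computed in the gas phase.

Open questions for me. How high does the saddle point lie over the reactant? What happens to that figure as I walk from bare electronic energy through the other kinds of energy? How far does it move on the same geometries when the level changes? And where does the step end up?

For these notes, here the level is ωB97M-V/def2-TZVP//B3LYP-D3(BJ)/def2-SVP in the gas phase, energies are told in electronic energy and a barrier is measured from the reactant at its lowest located minimum, save where something else is named.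

The shift of H1 faces a 16.5 kcal/mol barrier at ωB97M-V/def2-TZVP//B3LYP-D3(BJ)/def2-SVP in the gas phase, in electronic energy, above the reactant at its lowest located minimum.

Now the kinds of energy, one at a time, starting from that electronic number. Zero-point energy comes in next, and the step then shows a 14.3 kcal/mol barrier at ωB97M-V/def2-TZVP//B3LYP-D3(BJ)/def2-SVP in the gas phase, in electronic energy with zero-point energy, above the reactant at its lowest located minimum. Enthalpy is the next stop, with a 14.2 kcal/mol barrier at ωB97M-V/def2-TZVP//B3LYP-D3(BJ)/def2-SVP in the gas phase, in enthalpy, above the reactant at its lowest located minimum. Free energy in the harmonic treatment stands at a 13.6 kcal/mol barrier at ωB97M-V/def2-TZVP//B3LYP-D3(BJ)/def2-SVP in the gas phase, in free energy (harmonic, 1 atm), above the reactant at its lowest located minimum. With the low modes handled after Grimme, the calculation has a 14.0 kcal/mol barrier at ωB97M-V/def2-TZVP//B3LYP-D3(BJ)/def2-SVP in the gas phase, in free energy (low modes after Grimme, 1 atm), above the reactant at its lowest located minimum.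

A standard state fixes the reference concentration to which each species in a free energy is referred, and for a dissolved species that reference is a set molarity. Switching the harmonic free energy to the molar standard state leaves me with a 13.6 kcal/mol barrier at ωB97M-V/def2-TZVP//B3LYP-D3(BJ)/def2-SVP in the gas phase, in free energy (harmonic, 1 M), above the reactant at its lowest located minimum. The Grimme treatment on that standard state comes to a 14.0 kcal/mol barrier at ωB97M-V/def2-TZVP//B3LYP-D3(BJ)/def2-SVP in the gas phase, in free energy (low modes after Grimme, 1 M), above the reactant at its lowest located minimum.

Now I hold the geometries fixed and swap the level. With the saddle point and the minima on both sides kept as optimised at B3LYP-D3(BJ)/def2-SVP, the barrier in electronic energy above the reactant at its lowest located minimum in the gas phase comes to 12.6 kcal/mol at B3LYP-D3(BJ)/def2-SVP, 14.4 kcal/mol at B3LYP-D3(BJ)/6-31G(d), 16.2 kcal/mol at M06-2X/def2-TZVP, 13.8 kcal/mol at ωB97X-D/def2-SVP and 16.5 kcal/mol at ωB97M-V/def2-TZVP.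

Each level also has its shift against the geometry's own level. Going from B3LYP-D3(BJ)/def2-SVP to B3LYP-D3(BJ)/6-31G(d)//B3LYP-D3(BJ)/def2-SVP, in electronic energy in the gas phase, raises the barrier, counted from the reactant at its lowest located minimum, by 1.8 kcal/mol. For the next one, going from B3LYP-D3(BJ)/def2-SVP to M06-2X/def2-TZVP//B3LYP-D3(BJ)/def2-SVP, in electronic energy in the gas phase, raises the barrier, counted from the reactant at its lowest located minimum, by 3.6 kcal/mol. Last, going from B3LYP-D3(BJ)/def2-SVP to ωB97X-D/def2-SVP//B3LYP-D3(BJ)/def2-SVP, in electronic energy in the gas phase, raises the barrier, counted from the reactant at its lowest located minimum, by 1.2 kcal/mol.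

That leaves the other end of the path. The step has a reaction energy of -55.5 kcal/mol at B3LYP-D3(BJ)/def2-SVP in the gas phase, in electronic energy, between the minima at the two ends of the path. The step also has a reaction energy of -57.4 kcal/mol at ωB97M-V/def2-TZVP//B3LYP-D3(BJ)/def2-SVP in the gas phase, in electronic energy, between the minima at the two ends of the path.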